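The forecaster's first thought fell on the drawing itself: `COC(=O)O[C:3]1=[C:2](C)[CH2:9]S[CH2:5]1>>COC(=O)O[c:3]1[c:2](C)[cH:9]s[cH:5]1.[H][H]`.

The step drawn here, read from left to right, is a loss of dihydrogen from a five-membered ring (a 1,4-elimination across the ring).

What can be read off the structures is plain enough. The ring holds five atoms: sulfur, C5, C3, C2 and C9. The carbonate group is attached through oxygen to C3, and the methyl group sits on C2. Two bonds break, C5-H5 and H9-C9, and one bond forms, H9-H5.

The forecaster reasoned that the two hydrogens would leave in one cyclic motion while the ring of the product took shape. It reasoned that this would be costly since two strong carbon-hydrogen bonds had to stretch before the new bond was well formed. The forecaster expected sulfur next to C5 and C9 to lower the cost somewhat. The forecaster assumed the methyl and carbonate groups would act mostly as spectators. The forecaster inferred a figure for the barrier from these considerations. The forecaster pictured both carbon-hydrogen bonds stretched past their normal length and not yet broken, and it pictured the two hydrogens already near a dihydrogen molecule. The forecaster concluded that the transition state would be central with both carbon-hydrogen bonds partly broken and the new bond partly formed.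

Each of these claims needs its own test, and the geometry comes before any energy. What has to be known is how far the carbon-hydrogen bonds stretch, and for that each bond needs a starting value. The optimised reactant shows C5-H5 measuring 1.10 Å at the reactant end of the path. Next comes C5-H5 measuring 1.55 Å at the transition state. The forecast of 1.45 Å for C5-H5 was 0.10 Å too short, which counts as a hit.

Does the second breaking bond keep pace? The calculation takes it from H9-C9 measuring 1.10 Å at the reactant end of the path to H9-C9 measuring 1.54 Å at the transition state. H9-C9 at the transition state, 1.54 Å, and C5-H5, 1.55 Å, are about the same.

What about the bond being made? Its target is H9-H5 measuring 0.76 Å at the product end of the path. The structure at the top of the path has H9-H5 measuring 1.03 Å at the transition state. The forecast of 1.05 Å for H9-H5 was 0.02 Å too long, which counts as a hit.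

Distances give only one measure of a bond, so a second one is needed. For what comes now, the charges are IAO charges and the bond orders are of Wiberg's kind, in the IAO basis, at B3LYP-D3(BJ)/def2-SVP. How much of each breaking bond is left at the top of the path? The bond order of H9-C9 at the transition state, 0.45, and that of C5-H5, 0.44, are about the same. The new bond stands at a bond order of 0.45 for H9-H5 at the transition state.

A bond order means little until it is set against the two ends of the path. Counted that way, C5-H5 has covered 53% of the way to its product bond order, H9-C9 has covered 52% of the way to its product bond order and H9-H5 has covered 45% of the way to its product bond order. On average the three forming and breaking bonds stand at 50% of their change in bond order, and the calculation adds a synchronicity of 0.95 at the transition state. The blind forecast that the transition state would be central holds: this is a central transition state.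

Is there any halt along the way? Along the path the bonds change in one stage, and along the path C5-H5 and H9-C9 change together.

What do the two departing hydrogens carry? The path opens with H9 with a charge of 0.14 e at the reactant end of the path and H5 with a charge of 0.14 e. Next come H9 with a charge of 0.00 e at the transition state and H5 with a charge of 0.00 e.

That leaves the energy, and a sceptic asks at once how it is counted. Unless the sentence names something else, read every energy as electronic energy at ωB97M-V/def2-TZVP on geometries from B3LYP-D3(BJ)/def2-SVP in the gas phase and every barrier as measured from the reactant at its lowest located minimum. Where do the two ends of the step stand relative to each other? The calculation arrives at a reaction energy of 18.3 kcal/mol between the separate, relaxed molecules of the two sides, in electronic energy at ωB97M-V/def2-TZVP//B3LYP-D3(BJ)/def2-SVP in the gas phase.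

Does a surrounding medium move the climb? Going from the gas phase to the SMD (solvation model based on density) continuum model of acetonitrile at B3LYP-D3(BJ)/def2-SVP, in electronic energy, raises the barrier, counted from the reactant at its lowest located minimum, by 1.3 kcal/mol. Going from the gas phase to the SMD (solvation model based on density) continuum model of toluene at B3LYP-D3(BJ)/def2-SVP, in electronic energy, moves the barrier, counted from the reactant at its lowest located minimum, by 1.0 kcal/mol: the two values count as about the same.

How high is the climb itself, and how much does the answer depend on the method? In the calculation, keeping the structures of the saddle point and of the minima on both sides as B3LYP-D3(BJ)/def2-SVP gave them, the barrier in electronic energy above the reactant at its lowest located minimum in the gas phase is 61.9 kcal/mol at B3LYP-D3(BJ)/def2-SVP, 66.2 kcal/mol at B3LYP-D3(BJ)/6-31G(d), 67.9 kcal/mol at M06-2X/6-311+G(d,p), 69.5 kcal/mol at M06-2X/6-31G(d) and 65.5 kcal/mol at ωB97M-V/def2-TZVP. The blind forecast of 45.0 kcal/mol for the barrier in electronic energy above the reactant at its lowest located minimum at ωB97M-V/def2-TZVP//B3LYP-D3(BJ)/def2-SVP in the gas phase was 20.5 kcal/mol too low.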